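Look at this step with me: `C/[CH:3]=[CH:7]\Br.N#Cc1ccc([C:4](=[O:1])[O:6][OH:2])cc1>>C[C@H:3]1[C@@H:7](Br)[O:2]1.N#Cc1ccc([C:4]([OH:1])=[O:6])cc1`. The forecaster thought of the methyl group on C3 at once and expected it to make the double bond a better nucleophile. The step drawn here, read from left to right, is an epoxidation of an alkene by a peracid (the Prilezhaev reaction). Partner A is `C/[CH:3]=[CH:7]\Br`, which bears C3 and C7, and partner B is `N#Cc1ccc([C:4](=[O:1])[O:6][OH:2])cc1`, which bears O1, O2, C4, O6 and H2. Read the drawing before anything else. O2 ends up bonded to both C3 and C7, O2-O6 breaks, O2-H2 breaks and H2-O1 forms. The bromine stays on C7, and the cyano group stands para to the peracid group.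

What about that bromine? The forecaster reasoned that it would withdraw electrons from its own carbon, so that partner A would end up moderately deactivated on balance. And the cyano group on partner B? The forecaster argued that it would strengthen the electrophilic character of O2 and would lower the barrier somewhat. So how high should the climb be? The forecaster judged the height by setting these opposing effects against each other.

Where should the oxygen go? The forecaster reasoned that O2 would lean toward C3 as the more nucleophilic carbon. What should the proton be doing meanwhile? The forecaster assumed that the proton transfer would trail the oxygen transfer, and it pictured H2 still essentially bonded to O2 with a long way to go to O1. And the look of the whole saddle point? The forecaster concluded that a modestly stretched O2-O6 and long new carbon-oxygen bonds would mean an early transition state.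

Now you can open the calculation. The level is ωB97M-V/def2-TZVP//B3LYP-D3(BJ)/def2-SVP in the gas phase, the energies are given in electronic energy and a barrier is counted from the separated molecules, unless something else is named. For the step as a whole the calculation gives a reaction energy of -51.8 kcal/mol between the separate, relaxed molecules of the two sides, in electronic energy at ωB97M-V/def2-TZVP//B3LYP-D3(BJ)/def2-SVP in the gas phase. How is the climb shared between the two partners? The 2.1 kcal/mol of electronic energy to distort partner A, the 27.3 kcal/mol of electronic energy to distort partner B and the electronic interaction energy of -16.8 kcal/mol between them add up to the barrier of 12.6 kcal/mol in electronic energy above the separated molecules at B3LYP-D3(BJ)/def2-SVP in the gas phase. How high is the climb across the methods tried? The barrier in electronic energy above the separated molecules in the gas phase, always with the saddle point and the minima on both sides as optimised at B3LYP-D3(BJ)/def2-SVP, comes to 12.6 kcal/mol at B3LYP-D3(BJ)/def2-SVP, 13.7 kcal/mol at B3LYP-D3(BJ)/def2-TZVP, 16.1 kcal/mol at PBE0-D3(BJ)/def2-SVP, 23.6 kcal/mol at ωB97X-D/def2-TZVP and 23.6 kcal/mol at ωB97M-V/def2-TZVP. The blind forecast of 16.0 kcal/mol for the barrier in electronic energy above the separated molecules at ωB97M-V/def2-TZVP//B3LYP-D3(BJ)/def2-SVP in the gas phase was 7.6 kcal/mol too low.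

What do the frontier orbitals offer you? The gap from the HOMO of partner B to the LUMO of partner A at B3LYP-D3(BJ)/def2-SVP, 7.9 eV, is larger than the gap from the HOMO of partner A to the LUMO of partner B at B3LYP-D3(BJ)/def2-SVP, 3.9 eV. Before you follow the electrons, one convention: charges are IAO charges and bond orders are Wiberg bond orders in the IAO basis, at B3LYP-D3(BJ)/def2-SVP. Which way does charge move between the partners? Partner A has given up 0.34 e of charge at the transition state, and partner B has taken up 0.34 e of charge at the transition state. Inside partner B, the atom O6 is worth a look, with a charge of -0.16 e on O6 at the reactant end of the path and a charge of -0.34 e on O6 at the transition state.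

Now go to the geometry of the saddle point and begin with the oxygen and C3. The optimised structure has C3-O2 at 1.98 Å. The forecast of 2.02 Å for C3-O2 was 0.04 Å too long, which counts as a hit. On the bromine side you find C7-O2 at 2.19 Å. For the proton you read O2-H2 at 1.01 Å and H2-O1 at 1.63 Å. The forecast of 1.95 Å for H2-O1 was 0.32 Å too long.

Lengths are one measure, so turn to the bond orders. For the two carbon-oxygen bonds, the bond order of C7-O2 at the transition state, 0.25, is smaller than that of C3-O2, 0.34. For the two bonds that O2 is giving up, the bond order of O2-O6 at the transition state, 0.51, is smaller than that of O2-H2, 0.71. How far has each bond travelled? O2-O6 has covered 48% of the way to its product bond order at the transition state, and C3-O2 has covered 39% of the way to its product bond order. On the remaining bonds, C7-O2 has covered 26% of the way to its product bond order, and H2-O1 has covered 15% of the way to its product bond order. At the proton's old bond, O2-H2 has covered 10% of the way to its product bond order. Over the whole set, the several forming and breaking bonds have made 28% of their change in bond order on average. The blind forecast that the transition state would be early holds: the transition state is early.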